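Before trusting any number, read the reaction as drawn: `Clc1ccc([N:5]=[N+:9]=[N-:4])cc1.CC(=O)OC[C:8]#[C:7]C>>CC(=O)OC[c:8]1[n:5](-c2ccc(Cl)cc2)[n:9][n:4][c:7]1C`. What sits on the reacting atoms? N5 carries the chlorophenyl ring and N4 is the open end of the azide, while C7 carries a methyl group and C8 the acetoxymethyl group. Two bonds form: N5-C8 and N4-C7. The product holds a five-membered ring of three nitrogens and two carbons.

The step drawn here, read from left to right, is a 1,3-dipolar cycloaddition of an azide to an alkyne.

What could one say from the structures alone? The forecaster reasoned that neither substituent would give the alkyne a strong bias. It reasoned that the barrier would depend mainly on the cost of bending the linear azide and the linear alkyne. An internal alkyne should react less readily than a terminal one, and the aryl ring should have to twist beside the acetoxymethyl arm. The chlorine should help only slightly. The forecaster expected a downhill step because two pi bonds would become two sigma bonds in the new ring. A disubstituted alkyne should trim that release slightly.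

How high is the climb, then? The level is ωB97M-V/def2-TZVP//B3LYP-D3(BJ)/def2-SVP in the gas phase, the energies are given in electronic energy and a barrier is counted from the separated molecules, unless something else is named. The saddle point stands at an 18.8 kcal/mol barrier at ωB97M-V/def2-TZVP//B3LYP-D3(BJ)/def2-SVP in the gas phase, in electronic energy, above the separated molecules. The blind forecast of 26.0 kcal/mol for the barrier in electronic energy above the separated molecules at ωB97M-V/def2-TZVP//B3LYP-D3(BJ)/def2-SVP in the gas phase turned out 7.2 kcal/mol too high.

Is that figure the whole answer? What does vibration do to it? The first correction brings a 19.7 kcal/mol barrier at ωB97M-V/def2-TZVP//B3LYP-D3(BJ)/def2-SVP in the gas phase, in electronic energy with zero-point energy, above the separated molecules. Thermal terms come in next, with a 19.3 kcal/mol barrier at ωB97M-V/def2-TZVP//B3LYP-D3(BJ)/def2-SVP in the gas phase, in enthalpy, above the separated molecules.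

The free energy of activation is the difference in Gibbs free energy between the saddle point and the separated molecules at a given temperature and standard state. The calculation places it at a 33.4 kcal/mol barrier at ωB97M-V/def2-TZVP//B3LYP-D3(BJ)/def2-SVP in the gas phase, in free energy (harmonic, 1 atm), above the separated molecules. And the low modes? Their treatment gives a 34.1 kcal/mol barrier at ωB97M-V/def2-TZVP//B3LYP-D3(BJ)/def2-SVP in the gas phase, in free energy (low modes after Grimme, 1 atm), above the separated molecules. Does the standard state matter? The other one brings a 31.5 kcal/mol barrier at ωB97M-V/def2-TZVP//B3LYP-D3(BJ)/def2-SVP in the gas phase, in free energy (harmonic, 1 M), above the separated molecules.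

What happens when only the method changes? On the geometries optimised at B3LYP-D3(BJ)/def2-SVP, the saddle point's and those of the minima on both sides, the barrier in electronic energy above the separated molecules in the gas phase comes to 12.1 kcal/mol at B3LYP-D3(BJ)/def2-SVP, 16.4 kcal/mol at PBE0-D3(BJ)/def2-TZVP, 18.4 kcal/mol at ωB97X-D/6-311+G(d,p), 21.3 kcal/mol at ωB97X-D/def2-TZVP and 18.8 kcal/mol at ωB97M-V/def2-TZVP.

A surrounding medium is the last question for the barrier. The barrier, counted from the separated molecules, rises by 2.6 kcal/mol on the way from the gas phase into a conductor-like polarizable continuum model of acetonitrile, at B3LYP-D3(BJ)/def2-SVP, in electronic energy, and the barrier, counted from the separated molecules, rises by 1.5 kcal/mol on the way from the gas phase into a conductor-like polarizable continuum model of toluene, at B3LYP-D3(BJ)/def2-SVP, in electronic energy.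

And where does the step lead? The path ends at a reaction energy of -66.4 kcal/mol at ωB97M-V/def2-TZVP//B3LYP-D3(BJ)/def2-SVP in the gas phase, in electronic energy, between the minima at the two ends of the path. Next stands a reaction energy of -72.8 kcal/mol at ωB97M-V/def2-TZVP//B3LYP-D3(BJ)/def2-SVP in the gas phase, in electronic energy, between the separate, relaxed molecules of the two sides. At this end of the path, the blind forecast of -56.0 kcal/mol for the reaction energy in electronic energy between the separate, relaxed molecules of the two sides at ωB97M-V/def2-TZVP//B3LYP-D3(BJ)/def2-SVP in the gas phase turned out 16.8 kcal/mol too high.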